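Which groups sit on the reacting atoms can be read straight off the drawing: `COC(=O)[C@@:9]12[C@@H](C(N)=O)C[C@@H:6]([CH:3]=[CH:5]1)[O:1][C:8]2=O>>COC(=O)[C:9]1=[CH:5][CH:3]=[CH:6]C[C@@H]1C(N)=O.O=[C:8]=[O:1]`. The step drawn here, read from left to right, is a retro-Diels-Alder loss of carbon dioxide from the bicyclic adduct of a 2-pyrone and an alkene. C9 carries the methyl ester group and is bonded to the lactone carbonyl carbon C8, and its neighbour on the saturated side carries an amide group. C6 bears one hydrogen, the ring oxygen O1 and a ring methylene. C3 and C5 are the two alkene carbons, each with one hydrogen, and they link C6 to C9. The reactant has two bridgehead carbons, C9 and C6, joined by three bridges of two atoms each: the alkene pair C5 and C3, the lactone unit C8 and O1, and the pair made up of the amide-bearing carbon and the methylene. The lactone bridge is the one that leaves. C9-C8 breaks, and C6-O1 breaks. C8 already has a carbonyl oxygen, O1-C8 rises to a double bond, and the fragment that comes off is carbon dioxide, `O=C=O`. The other product is the six-membered carbocycle `COC(=O)[C:9]1=[CH:5][CH:3]=[CH:6]C[C@@H]1C(N)=O`. In it, C9-C5 rises to a double bond, C3-C6 rises to a double bond, and C5-C3 drops to a single bond. The ester group then stands on C9, at one end of a conjugated diene, and the ring methylene stands on C6, at the other end. As its zero a barrier has the reactant at its lowest located minimum; the level is B3LYP-D3(BJ)/def2-SVP throughout, and the kind of energy is electronic; nothing was optimised in a solvent model: the gas-phase geometries are kept, and the energy in such a model is computed on them as they are. This step's barrier is 26.4 kcal/mol in a conductor-like polarizable continuum model of acetonitrile and 26.6 kcal/mol in the SMD (solvation model based on density) continuum model of acetonitrile: the change of model shifts the barrier by +0.2 kcal/mol. Looking at all 400 counted steps of this class, the shifts centre on a median of +0.3 kcal/mol, with eight of ten inside +0.1 kcal/mol to +0.4 kcal/mol; this step, itself counted, lies within that span. If a further step of this class is in question, the estimate of the barrier in the SMD model of acetonitrile is the value in the conductor-like model of acetonitrile plus 0.3 kcal/mol; the margin that goes with the estimate is 0.2 kcal/mol, the span's greatest distance from the median; what the margin covers is the shift's spread among the counted steps, not a model's error; the margin of this class is larger than half of its median shift (0.2 kcal/mol against 0.3 kcal/mol): in eight of ten counted steps the barrier shifts the same way, by +0.1 kcal/mol at one end and +0.4 kcal/mol at the other. Worked through for this step, 26.4 kcal/mol plus 0.3 kcal/mol equals 26.7 kcal/mol, while the SMD model of acetonitrile gives 26.6 kcal/mol, so that 0.1 kcal/mol lies between the two, inside the margin; without the 0.3 kcal/mol of the rule the gap is 0.2 kcal/mol. On the same geometries the more reliable ωB97M-V/def2-TZVP puts this step's gas-phase barrier 7.2 kcal/mol higher than B3LYP-D3(BJ)/def2-SVP does.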